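Two bonds have to be made and broken in `C/[N:7]=[C:4](\c1ccco1)[O:1][C:2](C)=O>>C[N:7]([C:4](c1ccco1)=[O:1])[C:2](C)=O`: N7-C2 is new on the product side, and O1-C2 is gone from it. The step drawn here, read from left to right, is a Mumm rearrangement. The reactant is built around C4, a carbon with three partners: a furan ring, joined through the ring carbon next to the ring oxygen; the oxygen O1; and the nitrogen N7, to which C4 is double-bonded. N7 carries a methyl group and has two partners in all. O1 links C4 to C2, the carbonyl carbon of an acetyl group. The two atoms that exchange C2, namely O1 and N7, are both attached to C4. C2 passes from O1 to N7 with its methyl group and its carbonyl oxygen. The product is an imide: N7 has three partners, namely the methyl group, C4 and C2, and both C4 and C2 are carbonyl carbons. O1 is left bonded to C4 alone, as a carbonyl oxygen. C4-O1 rises to a double bond, and C4-N7 drops to a single bond. The energies are electronic, in the gas phase; each reaction energy is taken between the reactant and the product, each at its lowest located minimum; the geometries come from B3LYP-D3(BJ)/def2-SVP and stay the same at both levels. This step's reaction energy reads -18.5 kcal/mol at B3LYP-D3(BJ)/def2-SVP and -15.9 kcal/mol at ωB97M-V/def2-TZVP, a shift of +2.6 kcal/mol. In this class, with 147 steps counted, the median shift is +2.3 kcal/mol and eight of ten fall between +1.5 kcal/mol and +3.1 kcal/mol; among those counted, this step lies inside that span. On a further step of the class, add 2.3 kcal/mol to its reaction energy at B3LYP-D3(BJ)/def2-SVP to estimate the one at ωB97M-V/def2-TZVP, usually to within 0.8 kcal/mol, that span's farthest reach from its median; it is the shift's spread that the margin measures: how near either level comes to the true value is another matter. Worked on this step, -18.5 kcal/mol plus 2.3 kcal/mol makes -16.2 kcal/mol; the value computed at ωB97M-V/def2-TZVP is -15.9 kcal/mol; 0.3 kcal/mol apart, inside the margin.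

How often such an estimate holds was counted on some computed cases of the class; for further cases it may hold less often.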